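The bonds that have to be made and broken lie among the labelled atoms of this reaction: `COC(=O)C[CH2:4][C:7](=[O:5])[N-:6][N+:1](C)(C)C>>COC(=O)C[CH2:4][N:6]=[C:7]=[O:5].C[N:1](C)C`. The step drawn here, read from left to right, is a Curtius-type rearrangement of an N-acyl aminimide, the carbon group passing from the acyl carbon to nitrogen as the tertiary amine leaves. The reactant `COC(=O)C[CH2:4][C:7](=[O:5])[N-:6][N+:1](C)(C)C` carries two formal charges on neighbouring nitrogens. N6 is negative and bears the acyl carbon C7; N1 is positive and bears three methyl groups. C7 is double-bonded to O5 and single-bonded to C4. C4 is a methylene carbon, joined through one further methylene group to the carbonyl carbon of a methyl ester. One bond forms, C4-N6, and two break, C4-C7 and N6-N1. C7-N6 rises to a double bond. The product `COC(=O)C[CH2:4][N:6]=[C:7]=[O:5]` is an isocyanate: N6 now bears C4 and is double-bonded to C7, and C7 bears N6 and O5 alone. The other product, the amine `C[N:1](C)C`, has N1 neutral, and neither product carries a formal charge. One level throughout, B3LYP-D3(BJ)/def2-SVP, gas phase, geometries and harmonic frequencies included; in this class one molecule passes through the saddle point; each barrier is taken from the reactant at its lowest located minimum. At absolute zero the vibrations still hold energy, the zero-point energy; its change up to the saddle point corrects the electronic barrier. With zero-point energy the barrier of this step reads 31.8 kcal/mol, in electronic energy 36.0 kcal/mol: they differ by the correction, -4.2 kcal/mol. In the 33 steps counted for this class the median correction is -4.0 kcal/mol, four in five from -4.2 kcal/mol to -3.9 kcal/mol; this step's correction lies at the lower end of that range. To estimate a further step of this class, take 4.0 kcal/mol off its electronic barrier and expect to be within 0.2 kcal/mol, as for at least four in five counted steps. The rule's answer for this step is 32.0 kcal/mol, the calculated barrier 31.8 kcal/mol; they part by 0.2 kcal/mol: inside the margin.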